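On the left of the step `Fc1cc(F)cc([C:5]#[N+:4][N-:8][C:1](c2ccccc2)=[O:6])c1>>Fc1cc(F)cc(-[c:5]2[o:6][c:1](-c3ccccc3)[n:8][n:4]2)c1`, a difluorophenyl group sits on C5 and a phenyl group sits on C1. Both fluorines stand meta to the ring carbon that bears C5.

The step drawn here, read from left to right, is a ring closure of an N-acyl nitrile imine to a 1,3,4-oxadiazole.

What is the molecule on the left? It is an open chain between its two aryl groups. C5 is joined to N4 by a triple bond, N4 is joined to N8 by a single bond, and N8 is joined to C1 by a single bond. C1 also carries O6 as a carbonyl oxygen. N4 bears a formal positive charge and N8 a formal negative charge, and the molecule as a whole is neutral.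

What is the molecule on the right? It is a neutral molecule with no formal charges, and its central unit is a five-membered ring with one oxygen and two nitrogens. The difluorophenyl group and the phenyl group stand on the two ring carbons.

Which bond is new? C5-O6 forms and closes the ring, and O6 ends up bonded to both C5 and C1. No link between two atoms is gone.

What becomes of the multiple bonds? Written with localised bonds, the ring has a double bond between C5 and N4, where the left side has a triple bond. N8-C1 rises to a double bond. C1-O6 drops to a single bond.

Electronic energies in the gas phase are used throughout; the geometries come from B3LYP-D3(BJ)/def2-SVP and stay the same at both levels; by reaction energy is meant the difference between the reactant and the product, each at its lowest located minimum.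

For this step the calculation gives a reaction energy of -33.3 kcal/mol at B3LYP-D3(BJ)/def2-SVP and of -42.4 kcal/mol at ωB97M-V/def2-TZVP; the shift is -9.1 kcal/mol.

In this class, with 134 steps counted, the median shift is -8.9 kcal/mol and eight of ten fall between -9.7 kcal/mol and -8.1 kcal/mol; this step, one of those counted, lies inside that span.

For a further step of this class, the reaction energy at ωB97M-V/def2-TZVP is estimated as the one at B3LYP-D3(BJ)/def2-SVP less 8.9 kcal/mol, usually to within 0.8 kcal/mol, that span's farthest reach from its median; it is the shift's spread that the margin measures: how near either level comes to the true value is another matter.

This step by the rule: -33.3 kcal/mol less 8.9 kcal/mol comes to -42.2 kcal/mol; the value computed at ωB97M-V/def2-TZVP is -42.4 kcal/mol; the difference, 0.2 kcal/mol, is inside the margin.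

How often such an estimate holds was counted on some computed cases of the class; for further cases it may hold less often.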